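What is the barrier of the step `N#CC[N:4]=[N+:8]=[N-:7].COc1cccc([C:2]#[C:9]C)c1>>COc1cccc(-[c:2]2[n:4](CC#N)[n:8][n:7][c:9]2C)c1`, given that one saddle point can be quoted as several different numbers?

Two bonds have to be made: N4-C2 and N7-C9. N4 is the azide nitrogen on the methylene that carries the cyano group, and C2 is the alkyne carbon that bears the aryl ring. N7 is the terminal azide nitrogen, and C9 is the alkyne carbon that bears the methyl group. No bond is drawn as broken: N4-N8, N8-N7 and C2-C9 all remain as bonds of the new ring. Three atoms of the azide and two of the alkyne make up the five-membered ring of the product. The step drawn here, read from left to right, is a 1,3-dipolar cycloaddition of an azide to an alkyne.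

How high does the saddle point stand? From which zero does the count run? How far does the number move with the level and the medium?

Unless something else is named, barriers are counted from the separated molecules and given in electronic energy, in the gas phase, at ωB97M-V/def2-TZVP//B3LYP-D3(BJ)/def2-SVP. The calculation gives the step a 17.2 kcal/mol barrier in electronic energy above the separated molecules at ωB97M-V/def2-TZVP//B3LYP-D3(BJ)/def2-SVP in the gas phase.

The two partners also form a complex, and that minimum at the reactant end of the path is a starting point of its own. From the complex, the same saddle point has a 25.2 kcal/mol barrier in electronic energy above the complex of the two partners at ωB97M-V/def2-TZVP//B3LYP-D3(BJ)/def2-SVP in the gas phase.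

What separates the two zeros at the level of the geometries? Counted from the complex of the two partners the barrier in electronic energy at B3LYP-D3(BJ)/def2-SVP in the gas phase is 10.5 kcal/mol higher than counted from the separated molecules. One caution: in a basis of this size each partner borrows the other's basis functions once the two are close, which lowers the complex and the transition state by a few kcal/mol against the separated molecules (basis-set superposition).

The next variable is the level of theory, with the structures held as they are. One set of structures, the saddle point and the minima on both sides as optimised at B3LYP-D3(BJ)/def2-SVP, gives a barrier in electronic energy above the separated molecules in the gas phase of 10.8 kcal/mol at B3LYP-D3(BJ)/def2-SVP, 9.5 kcal/mol at B3LYP-D3(BJ)/6-31G(d), 20.6 kcal/mol at M06-2X/def2-TZVP, 14.8 kcal/mol at PBE0-D3(BJ)/def2-TZVP and 17.2 kcal/mol at ωB97M-V/def2-TZVP.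

Each of these levels can also be set against the level of the geometries. Going from B3LYP-D3(BJ)/def2-SVP to B3LYP-D3(BJ)/6-31G(d)//B3LYP-D3(BJ)/def2-SVP, in electronic energy in the gas phase, lowers the barrier, counted from the separated molecules, by 1.3 kcal/mol. Then, going from B3LYP-D3(BJ)/def2-SVP to M06-2X/def2-TZVP//B3LYP-D3(BJ)/def2-SVP, in electronic energy in the gas phase, raises the barrier, counted from the separated molecules, by 9.8 kcal/mol. Next, going from B3LYP-D3(BJ)/def2-SVP to PBE0-D3(BJ)/def2-TZVP//B3LYP-D3(BJ)/def2-SVP, in electronic energy in the gas phase, raises the barrier, counted from the separated molecules, by 4.0 kcal/mol.

Last comes the medium, treated with continuum models of two solvents. The barrier, counted from the separated molecules, rises by 2.3 kcal/mol on the way from the gas phase into a conductor-like polarizable continuum model of toluene, at B3LYP-D3(BJ)/def2-SVP, in electronic energy, and the barrier, counted from the separated molecules, rises by 1.5 kcal/mol on the way from the gas phase into the SMD (solvation model based on density) continuum model of toluene, at B3LYP-D3(BJ)/def2-SVP, in electronic energy. For the second solvent, the barrier, counted from the separated molecules, rises by 4.2 kcal/mol on the way from the gas phase into a conductor-like polarizable continuum model of acetonitrile, at B3LYP-D3(BJ)/def2-SVP, in electronic energy, and the barrier, counted from the separated molecules, rises by 3.6 kcal/mol on the way from the gas phase into the SMD (solvation model based on density) continuum model of acetonitrile, at B3LYP-D3(BJ)/def2-SVP, in electronic energy.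

Where does the step lead? The step shows a reaction energy that comes to -66.3 kcal/mol in electronic energy between the minima at the two ends of the path at ωB97M-V/def2-TZVP//B3LYP-D3(BJ)/def2-SVP in the gas phase. It also has a reaction energy that comes to -63.6 kcal/mol in electronic energy between the minima at the two ends of the path at B3LYP-D3(BJ)/def2-SVP in the gas phase.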